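`CCOC(=O)[C@H:5]1[CH2:2][C:4](c2ccccc2)=[N:3]1>>CCOC(=O)/[CH:5]=[N:3]/[C:4](c1ccccc1)=[CH2:2]`

`FC(F)(F)O[C@H:5]1[CH2:2][C:4](c2ccccc2)=[N:3]1>>FC(F)(F)O/[CH:5]=[N:3]/[C:4](c1ccccc1)=[CH2:2]`

Each of the two reactions drawn here, read from left to right, is a four-electron ring opening of a 1-azetine.

Only one thing differs between the two structures: the group on C5. The ethoxycarbonyl member has an ester group there, bonded to C5 through its carbonyl carbon. The trifluoromethoxy member has an oxygen there, and that oxygen carries the trifluoromethyl carbon. Everything else is the same in both.

Each reactant is a four-membered ring of three carbons and one nitrogen, with one carbon-nitrogen double bond inside the ring. Going round it: C2 is a methylene carbon, C4 carries a phenyl group and is double-bonded to N3, and C5 closes the ring through single bonds to N3 and C2. C5 also holds one hydrogen and the varied group, and it is a stereocentre.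

One bond breaks, C2-C5, and no new bond forms. As drawn, C2-C4 rises to a double bond, N3-C5 rises to a double bond, and C4-N3 drops to a single bond. The varied group sits directly on C5, an atom that loses a bond in this reaction.

Each product is an open chain running C2, C4, N3, C5. C2 is a terminal methylene carbon, C4 still has its phenyl group, and C5 has its hydrogen and the varied group. C5 is no longer a stereocentre, and the N3-C5 double bond is drawn trans.

The two barriers have the same kind of zero: the reactant at its lowest located minimum; both kinds of energy are computed on one set of geometries, optimised at B3LYP-D3(BJ)/def2-SVP, with the harmonic frequencies from there; every barrier below is computed at B3LYP-D3(BJ)/def2-SVP in the gas phase; a gap is called only where it is larger than 1.0 kcal/mol; 298.15 K and 1 atm, ideal gas, are the conditions of the free energies.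

In electronic energy the barrier is 33.7 kcal/mol for the ethoxycarbonyl member and 27.1 kcal/mol for the trifluoromethoxy member, a gap of 6.6 kcal/mol with the trifluoromethoxy member as the lower.

In free energy one finds a barrier of 32.3 kcal/mol for the ethoxycarbonyl member and of 26.3 kcal/mol for the trifluoromethoxy member, a gap of 6.0 kcal/mol with the trifluoromethoxy member as the lower.

Between electronic energy and free energy the two barriers move by -1.4 kcal/mol (the ethoxycarbonyl member) and -0.8 kcal/mol (the trifluoromethoxy member); the gap between the two, counted as the trifluoromethoxy member's barrier less the ethoxycarbonyl member's, changes from -6.6 kcal/mol to -6.0 kcal/mol, by 0.6 kcal/mol.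

Taking the counted pairs of the class together, 399 pairs of 336 reactions, barriers move by 1.6 kcal/mol in the median, gaps by 0.3 kcal/mol, each taken without its sign; in eight of ten pairs the gap moves by 0.7 kcal/mol at most; where the gap is called in electronic energy, in 266 pairs, the order holds in free energy in 251, turns in none and is too close to call in 15; this pair is one of those counted.

For a further pair of this class, the gap in electronic energy stands for the gap in free energy, give or take 0.7 kcal/mol in eight cases of ten; a barrier by itself moves by 1.6 kcal/mol in the median, at least twice as far as a gap (0.3 kcal/mol); how true the harmonic treatment is lies outside these numbers.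

With 0.6 kcal/mol, the move of this pair's gap lies within the allowance of 0.7 kcal/mol; the trifluoromethoxy member has the lower barrier in electronic energy and in free energy alike: the order holds.

How often such an estimate holds was counted on some computed cases of the class; for further cases it may hold less often.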